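`O[C:8](O)=[O:9].C[C:3](N)=[CH2:4]`

Two new bonds have to be made in this step, C4-C8 and C3-O9. C3-C4 drops to a single bond, and C8-O9 drops to a single bond. In `[O:9]=[C:8](O)O` the double bond runs from C8 to O9, and two hydroxyl groups stand on C8. In `[CH2:4]=[C:3](C)N` the double bond runs from C4, a methylene end, to C3, which bears a methyl group and an amino group. The new bonds join the two molecules at both ends of these double bonds. In `C[C:3]1(N)[CH2:4][C:8](O)(O)[O:9]1`, C3, O9, C8 and C4 stand in one ring, with the methyl and amino groups on C3 and both hydroxyl groups on C8.

Where was the top of this path located? The calculation locates a saddle point at B3LYP-D3(BJ)/def2-SVP, and there the reacting atoms form a ring of four atoms. The minima on both sides were optimised the same way. Every other level named below is a single point on those geometries.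

How far does the barrier differ from level to level? Throughout, barriers are counted from the separated molecules; unless something else is named they are given in electronic energy, in the gas phase, at B3LYP-D3(BJ)/def2-SVP.

The dispersion term comes up inside the geometry's own level. At B3LYP-D3(BJ)/def2-SVP, in electronic energy, the D3(BJ) dispersion term lowers the barrier, counted from the separated molecules, by 5.3 kcal/mol. Two further levels stand beside it. Going from B3LYP-D3(BJ)/def2-SVP to M06-2X/def2-TZVP//B3LYP-D3(BJ)/def2-SVP, in electronic energy in the gas phase, raises the barrier, counted from the separated molecules, by 1.6 kcal/mol. Then, going from B3LYP-D3(BJ)/def2-SVP to ωB97M-V/def2-TZVP//B3LYP-D3(BJ)/def2-SVP, in electronic energy in the gas phase, moves the barrier, counted from the separated molecules, by 0.3 kcal/mol, which counts as about the same.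

With the shifts settled, what are the barriers themselves? The level of the geometry gives a barrier of 32.6 kcal/mol in electronic energy above the separated molecules at B3LYP-D3(BJ)/def2-SVP in the gas phase. First among the single points stands a barrier of 38.0 kcal/mol in electronic energy above the separated molecules at B3LYP/def2-SVP//B3LYP-D3(BJ)/def2-SVP in the gas phase. The next single point brings a barrier of 34.2 kcal/mol in electronic energy above the separated molecules at M06-2X/def2-TZVP//B3LYP-D3(BJ)/def2-SVP in the gas phase. The remaining one stands at a barrier of 32.3 kcal/mol in electronic energy above the separated molecules at ωB97M-V/def2-TZVP//B3LYP-D3(BJ)/def2-SVP in the gas phase.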